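Which bonds have to be made and broken in this step, read from left to right: `C[C:8]#[N+:3][C-:2](c1ccco1)[CH:9]=[CH2:4]>>C[C:8]1=[N:3][C:2](c2ccco2)=[CH:9][CH2:4]1`?

The step drawn here, read from left to right, is a 1,5-electrocyclisation of a C-vinyl nitrile ylide.

The one bond to make is C8-C4, and no bond is drawn as breaking. That new bond joins a carbon bearing a methyl group to a carbon bearing two hydrogens. On the left stands an open-chain molecule with two formal charges: N3 carries the plus charge and C2 the minus charge. N3 is joined to C8 by a triple bond and to C2 by a single bond. C2 carries a furan ring, bound through the ring carbon next to the oxygen, and a vinyl group, in which C9 is the inner carbon with one hydrogen and C4 is the methylene end. On the right stands a neutral molecule with a five-membered ring made of C8, N3, C2, C9 and C4, with nitrogen as its one heteroatom. In that ring, C2-C9 rises to a double bond and C9-C4 drops to a single bond. C8-N3 is a double bond on the right, where the left side has a triple bond. The furan ring stands on C2, one of the two carbons of the new ring's carbon-carbon double bond.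

Both levels are run on one set of geometries, from B3LYP-D3(BJ)/def2-SVP; a reaction energy is the difference between the reactant and the product, each at its lowest located minimum; the comparison is of electronic energies in the gas phase.

For this step the calculation gives a reaction energy of -43.3 kcal/mol at B3LYP-D3(BJ)/def2-SVP and of -42.6 kcal/mol at B3LYP-D3(BJ)/def2-TZVP; the shift is +0.7 kcal/mol.

For this class (99 counted steps), the median shift is +1.2 kcal/mol, with eight of ten between +0.6 kcal/mol and +1.9 kcal/mol; this step, one of those counted, lies inside that span.

For a further step in this class, add 1.2 kcal/mol to the value at B3LYP-D3(BJ)/def2-SVP, and the result estimates its reaction energy at B3LYP-D3(BJ)/def2-TZVP, usually to within 0.7 kcal/mol (how far the span above reaches from its median); that margin is on the change of level alone.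

This step by the rule: -43.3 kcal/mol plus 1.2 kcal/mol comes to -42.1 kcal/mol, where B3LYP-D3(BJ)/def2-TZVP gives -42.6 kcal/mol, a gap of 0.5 kcal/mol, inside the margin.

How often such an estimate holds was counted on some computed cases of the class; for further cases it may hold less often.

B3LYP-D3(BJ)/def2-TZVP puts this step's reaction energy too high: on the same geometries ωB97M-V/def2-TZVP gives -52.6 kcal/mol.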